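What has to happen between `N[CH:6]=[O:9]` and `N/[CH:8]=[CH:1]/[OH:2]` to give `N[CH:6]([OH:9])[CH:8](N)[CH:1]=[O:2]`? Two bonds have to be made and one has to be broken. C6-C8 forms and joins the two molecules. O9-H2 forms on the oxygen of the first molecule. O2-H2 breaks on the second. Around these three changes the drawn structures shift as well: C1-C8 drops to a single bond, C1-O2 rises to a double bond, and C6-O9 drops to a single bond. At the saddle point the reacting atoms form a ring of six atoms: C6, C8, C1, O2, H2 and O9.

Before any energy can be read, its terms have to be known. By which method were the saddle point and the minima on both sides located, and from where is the climb counted? On this point, what follows is electronic energy at B3LYP-D3(BJ)/def2-SVP in the gas phase wherever nothing else is named, with each barrier counted from the separated molecules.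

A barrier belongs to the method that produced it. How much does this one move when the same structures are evaluated in another way, and in which direction?

Start with the dispersion term, which can be switched off on its own: at B3LYP-D3(BJ)/def2-SVP, in electronic energy, the D3(BJ) dispersion term lowers the barrier, counted from the separated molecules, by 5.7 kcal/mol.

Next comes the change to the other method with the other basis set: going from B3LYP-D3(BJ)/def2-SVP to ωB97M-V/def2-TZVP//B3LYP-D3(BJ)/def2-SVP, in electronic energy in the gas phase, raises the barrier, counted from the separated molecules, by 7.3 kcal/mol.

With the shifts known, what remains to be asked is how high the climb itself stands in each case. The calculation gives the answer for the method of the geometries and then for the two others: the barrier in electronic energy above the separated molecules in the gas phase, always with the saddle point and the minima on both sides as optimised at B3LYP-D3(BJ)/def2-SVP, comes to 10.5 kcal/mol at B3LYP-D3(BJ)/def2-SVP, 16.3 kcal/mol at B3LYP/def2-SVP and 17.9 kcal/mol at ωB97M-V/def2-TZVP.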